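Two molecules meet: `CC/[CH:9]=[N+:3](/C)[CH2-:8]` and `c1ccc([C:4]#[CH:6])nc1`. On the charged partner, N3 carries a methyl group and stands between two carbons. C8 is a bare methylene end with the formal negative charge. C9 carries one hydrogen and an ethyl group, and its double bond to N3 puts the formal positive charge on nitrogen. On the alkyne, C4 and C6 share a triple bond. C4 carries a pyridine ring, attached through the ring carbon next to the ring nitrogen, and C6 carries only a hydrogen. Each molecule thus brings one substituted reacting carbon and one unsubstituted reacting carbon.

Which pairings can these ends make? Each of C8 and C9 must find a new partner among C4 and C6, and a ring of five atoms closes through N3. In either pairing two bonds form, the C9-N3 double bond drops to a single bond, and the triple bond between C4 and C6 drops to a double bond. The substituted carbon at unsubstituted carbon path joins C9 to C6 and C8 to C4: `CC/[CH:9]=[N+:3](/C)[CH2-:8].c1ccc([C:4]#[CH:6])nc1>>CC[C@@H:9]1[N:3](C)[CH2:8][C:4](c2ccccn2)=[CH:6]1`. The pyridine-bearing carbon then stands next to the methylene carbon of the new ring. The substituted carbon at substituted carbon path joins C9 to C4 and C8 to C6: `CC/[CH:9]=[N+:3](/C)[CH2-:8].c1ccc([C:4]#[CH:6])nc1>>CC[C@H:9]1[N:3](C)[CH2:8][CH:6]=[C:4]1c1ccccn1`. Here the pyridine-bearing carbon is bonded directly to the ethyl-bearing carbon.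

What would one expect from the structures alone? The forecaster reasoned that the ylide would be rich in electrons and the alkyne mildly poor in them. It reasoned that the ethyl group would make C9 the more nucleophilic end (probably a mistake, as an alkyl group tends to make the far end, C8, the more nucleophilic one), and that the pyridine ring would leave the empty orbital of the alkyne weighted toward C6. The forecaster thought that the other pairing would bring the ethyl group and the pyridine ring close together across the new C9-C4 bond. The forecaster expected that the substituted carbon at unsubstituted carbon path would have the lower barrier, and that a gap of moderate size would separate the two barriers.

Unless something else is named, barriers are counted from the separated molecules and given in electronic energy, in the gas phase, at ωB97M-V/def2-TZVP//B3LYP-D3(BJ)/def2-SVP. The blind forecast that the substituted carbon at unsubstituted carbon path would have the lower barrier does not hold: the barrier in electronic energy above the separated molecules at ωB97M-V/def2-TZVP//B3LYP-D3(BJ)/def2-SVP in the gas phase on the substituted carbon at substituted carbon path, -1.6 kcal/mol, is lower than that on the substituted carbon at unsubstituted carbon path, -0.3 kcal/mol.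

Now the size of the separation. The blind forecast of 2.5 kcal/mol for the gap by which the substituted carbon at unsubstituted carbon path would lie below the other, both barriers taken in electronic energy above the separated molecules at ωB97M-V/def2-TZVP//B3LYP-D3(BJ)/def2-SVP in the gas phase, came out 3.8 kcal/mol too large.

How wide is the gap between the two paths? The barrier in electronic energy above the separated molecules at ωB97M-V/def2-TZVP//B3LYP-D3(BJ)/def2-SVP in the gas phase of the substituted carbon at unsubstituted carbon path lies 1.3 kcal/mol above that of the substituted carbon at substituted carbon path.

Which path does this single out? The substituted carbon at substituted carbon path is favoured over the substituted carbon at unsubstituted carbon path, of the paths computed.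

What do the two saddle points look like? In the optimised structure on the path that pairs C9 with C4, C8-C6 at the transition state of the substituted carbon at substituted carbon path, 2.37 Å, is shorter than C9-C4, 2.72 Å. On the path that pairs C9 with C6, C9-C6 at the transition state of the substituted carbon at unsubstituted carbon path, 2.37 Å, is shorter than C8-C4, 2.71 Å.

How far have the new bonds come at these points? For this question, the bond orders are of Wiberg's kind, in the IAO basis, at B3LYP-D3(BJ)/def2-SVP. The mean share of their change in bond order that the two forming bonds have made at the transition state of the substituted carbon at substituted carbon path, 15%, and that at the transition state of the substituted carbon at unsubstituted carbon path, 16%, are about the same. Placed along the path, the transition state is early in both paths.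

How evenly do the two forming bonds share that change? The synchronicity at the transition state of the substituted carbon at unsubstituted carbon path, 0.71, is larger than that at the transition state of the substituted carbon at substituted carbon path, 0.63.

What of the two products, `CC[C@@H]1C(c2ccccn2)=CCN1C` and `CC[C@H]1C=C(c2ccccn2)CN1C`? Both hold the same five-membered ring with one double bond, and they differ in where the pyridine ring stands. The reaction energy in electronic energy between the separate, relaxed molecules of the two sides at ωB97M-V/def2-TZVP//B3LYP-D3(BJ)/def2-SVP in the gas phase on the substituted carbon at substituted carbon path, -89.6 kcal/mol, and that on the substituted carbon at unsubstituted carbon path, -89.6 kcal/mol, are about the same.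

A last question concerns the barriers at the level of the geometries themselves. The barrier in electronic energy above the separated molecules at B3LYP-D3(BJ)/def2-SVP in the gas phase on the substituted carbon at unsubstituted carbon path, -5.3 kcal/mol, is higher than that on the substituted carbon at substituted carbon path, -7.1 kcal/mol.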